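In `C[CH2:7][OH:5].N#Cc1cccc([CH:3]=[O:4])c1>>C[CH:7]=[O:5].N#Cc1cccc([CH2:3][OH:4])c1`, the bonds to be made are H7-C3 and H5-O4, and the bonds to be broken are H7-C7 and O5-H5. As drawn, from left to right, this step is an uncatalysed transfer of two hydrogens from an alcohol to a carbonyl group. The alcohol is ethanol, `C[CH2:7][OH:5]`, in which C7 bears a methyl group, O5, H7 and one further hydrogen, and O5 bears H5. The carbonyl compound is `N#Cc1cccc([CH:3]=[O:4])c1`, a benzaldehyde with a cyano group meta to the aldehyde carbon C3; C3 is joined directly to the benzene ring, bears one hydrogen and is double-bonded to O4. The two transferred hydrogens start on neighbouring atoms of ethanol and end on neighbouring atoms of the other molecule. The C7-O5 bond rises to a double bond, giving acetaldehyde, `C[CH:7]=[O:5]`, in which C7 bears the methyl group, one hydrogen and O5. The C3-O4 bond drops to a single bond, giving the benzylic alcohol `N#Cc1cccc([CH2:3][OH:4])c1`, in which C3 bears two hydrogens, the former H7 among them, and O4 bears the former H5. Barriers are told in electronic energy, at B3LYP-D3(BJ)/def2-SVP; the geometries are those optimised in the gas phase, and a solvent model enters by single-point energies on them; each barrier stands above the separated molecules. From the gas phase to a conductor-like polarizable continuum model of toluene this step's barrier goes from 19.9 kcal/mol to 21.1 kcal/mol; the shift with the change of medium is +1.2 kcal/mol. In the class as counted, 249 steps, this change of medium moves the barrier by +1.4 kcal/mol in the median; +1.0 kcal/mol to +1.7 kcal/mol covers eight of ten steps; this step is one of the counted; it lies within that span. For a further step that belongs to this class, add 1.4 kcal/mol to its barrier in the gas phase to estimate the one in the conductor-like model of toluene, plus or minus 0.4 kcal/mol, the farthest that the span runs from its median; the margin takes up the spread of the shift: how near a continuum model comes to a real solvent is another matter. Worked through for this step, 19.9 kcal/mol plus 1.4 kcal/mol equals 21.3 kcal/mol, beside 21.1 kcal/mol computed in the conductor-like model of toluene, and that leaves 0.2 kcal/mol, inside the margin; without the 1.4 kcal/mol of the rule the gap is 1.2 kcal/mol. On the same geometries the more reliable ωB97M-V/def2-TZVP gives this step a gas-phase barrier of 28.1 kcal/mol.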